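The bonds to be made and broken in `CC(=O)[CH:3]=[N+:1]=[N-:5].CO[C:6](C)=[CH2:4]>>CO[C@@:6]1(C)[N:5]=[N:1][C@H:3](C(C)=O)[CH2:4]1` can be read from the labels: C3-C4 and N5-C6 are new bonds, while C3-N1 drops to a single bond and C4-C6 drops to a single bond. The left-hand partner is a diazo ketone. Its carbon C3 carries one hydrogen and an acetyl group and is doubly bonded to N1, and N1 is doubly bonded to the terminal atom N5. As drawn, N1 bears a positive formal charge and N5 a negative one. The right-hand partner is an enol ether. Its carbon C6 carries a methoxy group and a methyl group, and C4 is the methylene end, joined to C6 by the double bond. Each partner offers two ends to the other, and the labels say which end meets which. C3, the carbon end of the diazo unit, attaches to the methylene end C4. N5, the nitrogen end, attaches to C6, the carbon that holds the methoxy group. Going round the drawn product, one meets C6, N5, N1, C3 and C4, a ring of five atoms. A double bond between N1 and N5 is drawn on both sides of the reaction, and the product carries no formal charges. C4 is now a ring methylene group. C3 keeps its hydrogen and its acetyl group, C6 keeps its methoxy and methyl groups, and both carbons are stereocentres in the product as drawn. The carbonyl group of the acetyl substituent takes part in none of the listed bond changes. Both new bonds form in the same step. At the saddle point the reacting atoms form a ring of five atoms, and the acetyl carbonyl group is s-trans to the reacting C3-N1 double bond. No structure was relaxed in a solvent: each number there rests on single points at the gas-phase geometries and is set against the gas phase; energies are electronic, at B3LYP-D3(BJ)/def2-SVP, the barrier counted from the complex of the two partners; 0.5 kcal/mol or less counts as about the same. For this step the calculation gives a barrier of 23.1 kcal/mol in the gas phase. In acetonitrile the conductor-like model raises the barrier by 0.9 kcal/mol and SMD raises it by 0.5 kcal/mol: the second counts as about the same as in the gas phase. In toluene the conductor-like model raises the barrier by 0.4 kcal/mol and SMD raises it by 0.2 kcal/mol: both count as about the same as in the gas phase. In the conductor-like model the barrier comes out about the same in acetonitrile and in toluene: 0.5 kcal/mol apart. Charges are IAO charges. The labelled atoms are C3, N1 and N5 of the diazo unit and C4 and C6 of the enol ether as drawn; C3-C4 and N5-C6 are the new bonds at them, and C3-N1 and C4-C6 each drop to a single bond. Signs aside, the labelled atoms bear 0.33 e less charge at the transition state than at the reactant end of the path. Of every 100 steps computed alike whose labelled atoms bear over 0.10 e less charge, signs aside, at the transition state, acetonitrile in the conductor-like model lowers the barrier in 31, leaves it about the same in 35 and raises it in 34: this step is one of the 34 with the higher barrier; in SMD acetonitrile leaves this step's barrier about the same.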